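`COC(=O)C[C@H:8](C(C)C)[C:5](=O)[N:1]=[N+:4]=[N-:6]>>COC(=O)C[C@H:8](C(C)C)[N:1]=[C:5]=O.[N:4]#[N:6]`

`CC(C)[C@H:8](C(C)(C)C)[C:5](=O)[N:1]=[N+:4]=[N-:6]>>CC(C)[C@H:8](C(C)(C)C)[N:1]=[C:5]=O.[N:4]#[N:6]`

One class holds both reactions shown: taken from left to right as drawn, either one is a Curtius rearrangement.

Both reactions contain the same reacting unit: a carbonyl azide chain in which C8 is bonded to the carbonyl carbon C5, C5 to N1, N1 to N4 and N4 to N6, while C8 also carries an isopropyl group and one hydrogen. On the left-hand side of the (methoxycarbonyl)methyl member and of the tert-butyl member stands one molecule, this acyl azide. On the right-hand side of each stand two molecules: an isocyanate that holds C8, N1 and C5, and dinitrogen, built from N4 and N6. In both members the bond C8-N1 is new on the right-hand side, and C8-C5 and N1-N4 are gone. C5-N1, a single bond on the left, is a double bond on the right; N4-N6, double on the left, is a triple bond on the right. The one changed group stands on C8, an atom whose bonds change, on both sides. In the (methoxycarbonyl)methyl member it is bonded to C8 through a methylene carbon, and its ester function lies further off; in the tert-butyl member it is bonded to C8 through a quaternary carbon that bears three methyl groups.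

Right-hand side less left-hand side, taken between the separate, relaxed molecules of the two sides: that is either member's reaction energy; the level B3LYP-D3(BJ)/def2-SVP and electronic energy are common to the four reaction energies; reactants and products keep their gas-phase structures, and the solvent model is applied to these in a single-point calculation; two reaction energies within 1.0 kcal/mol of each other are too close to call; otherwise the more negative one is named as the lower. In the gas phase, -44.7 kcal/mol is computed as the reaction energy of the (methoxycarbonyl)methyl member, -46.1 kcal/mol as that of the tert-butyl member; the difference comes to 1.4 kcal/mol, and the lower value belongs to the tert-butyl member. The (methoxycarbonyl)methyl member has a reaction energy of -43.8 kcal/mol in a conductor-like polarizable continuum model of acetonitrile, the tert-butyl member one of -45.9 kcal/mol; the tert-butyl member's reaction energy is the lower of the two, by 2.1 kcal/mol. Subtracting the (methoxycarbonyl)methyl member's reaction energy from the tert-butyl member's gives the energy of a formal exchange: the tert-butyl member's reaction forwards, the (methoxycarbonyl)methyl member's backwards. The (methoxycarbonyl)methyl member's reaction energy shifts by +0.9 kcal/mol between the gas phase and the conductor-like model of acetonitrile; the tert-butyl member's shifts by +0.2 kcal/mol; that takes the difference from -1.4 kcal/mol to -2.1 kcal/mol: a change of 0.7 kcal/mol. For this class the count runs over 297 pairs, which draw on 203 reactions: the median sizes are 0.6 kcal/mol for the shift of a reaction energy and 0.4 kcal/mol for the change of a difference; in eight pairs out of ten the change stays at 0.9 kcal/mol or less; a lower member can be named in the gas phase in 148 pairs: in the conductor-like model of acetonitrile the same member is lower in 124, the other in none, and the call is too close in 24; this pair is part of that count. For a pair of the class that was not counted, take the difference as it stands in the gas phase and use that value in the conductor-like model of acetonitrile: eight pairs out of ten stay within 0.9 kcal/mol; of the 148 ranked pairs the ranking survives in 124; one reaction energy alone shifts by 0.6 kcal/mol in the median, more than the 0.4 kcal/mol of a difference but short of double; the counts compare one setting with the other and give no verdict on the continuum model. This pair: a change of 0.7 kcal/mol in the difference, within the 0.9 kcal/mol that covers eight pairs in ten; and the tert-butyl member keeps the lower reaction energy from the gas phase to the conductor-like model of acetonitrile.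

How often such an estimate holds was counted on some computed cases of the class; for further cases it may hold less often.

With the geometries unchanged, a better level, ωB97M-V/def2-TZVP, gives gas-phase reaction energies of -53.7 kcal/mol for the (methoxycarbonyl)methyl member and -55.0 kcal/mol for the tert-butyl member.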